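How does the allyl group of `[CH2:10]=[CH:1][CH2:8][O:11][c:5]1[cH:6][cH:4][c:7](-c2ccccc2F)[cH:2][cH:9]1` travel from the oxygen to the ring, and what separates the chair path from the boat path?

Good question, and the drawing already tells us a lot. Start at the oxygen, O11. It sits on the ring carbon C5 and carries the allyl chain, which runs from the methylene carbon C8 through C1 to the end carbon C10. C5 has two ring neighbours, C6 and C9, and each of them bears a hydrogen. The fluorophenyl group stands on C7, across the ring from C5, and the allyl chain carries nothing but hydrogen.

Now look at the change as drawn, with labels on the reacting atoms: `Fc1ccccc1-[c:7]1[cH:4][cH:6][c:5]([O:11][CH2:8][CH:1]=[CH2:10])[cH:9][cH:2]1>>Fc1ccccc1[C:7]1=[CH:4][C@@H:6]([CH2:10][CH:1]=[CH2:8])[C:5](=[O:11])[CH:9]=[CH:2]1`. The end carbon C10 reaches the ring at C6, where the new bond C6-C10 forms, and O11-C8 breaks. That is one bond formed and one bond broken, and the rest is a shift of double bonds. C5-O11 rises to a double bond and gives a ketone. C8-C1 rises to a double bond, and C1-C10 drops to a single bond. In the ring, C4-C7 rises to a double bond, C6-C5 drops to a single bond and C6-C4 drops to a single bond. The allyl group ends up on C6, which becomes a stereocentre.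

Both paths make and break exactly these bonds, so the bonds cannot tell them apart. They go by the names chair and boat. O11, C8, C1, C10, C6 and C5 form a six-membered ring at the transition state, and these six atoms lie roughly as in the chair form of cyclohexane on one path and roughly as in its boat form on the other. The chair path leads to `[CH2:8]=[CH:1][CH2:10][C@@H:6]1[CH:4]=[C:7](c2ccccc2F)[CH:2]=[CH:9][C:5]1=[O:11]` and the boat path to `[CH2:8]=[CH:1][CH2:10][C@H:6]1[CH:4]=[C:7](c2ccccc2F)C=C[C:5]1=[O:11]`, two drawings that differ only in the handedness at C6. These are mirror images, and the hand drawn is arbitrary, since each path gives both enantiomers from the achiral ether.

Before any energy comes in, here is how a forecaster reasoned from the structures alone. The forecaster reasoned that the boat should bring the middle atoms of the six into an eclipsed arrangement. It thought that the flat and rigid ring should ease that penalty compared with an open hexadiene. The forecaster judged that the fluorophenyl group would be too remote to tell the two paths apart. The forecaster expected that the chair path would have the lower barrier. It expected a gap smaller than in an open-chain system.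

Energies are given in electronic energy at ωB97M-V/def2-TZVP//B3LYP-D3(BJ)/def2-SVP in the gas phase, unless something else is named, and a barrier is counted from the reactant at its lowest located minimum. On the order of the two paths, the blind forecast that the chair path would have the lower barrier holds: the barrier in electronic energy above the reactant at its lowest located minimum at ωB97M-V/def2-TZVP//B3LYP-D3(BJ)/def2-SVP in the gas phase on the chair path, 40.2 kcal/mol, is lower than that on the boat path, 44.8 kcal/mol. The blind forecast of 4.0 kcal/mol for the gap by which the chair path would lie below the other, both barriers taken in electronic energy above the reactant at its lowest located minimum at ωB97M-V/def2-TZVP//B3LYP-D3(BJ)/def2-SVP in the gas phase, came out 0.6 kcal/mol too small, which counts as a hit.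

Set side by side, the barrier in electronic energy above the reactant at its lowest located minimum at ωB97M-V/def2-TZVP//B3LYP-D3(BJ)/def2-SVP in the gas phase of the chair path lies 4.6 kcal/mol below that of the boat path, and the chair path is favoured over the boat path, of the paths computed.

Next you will want to know what the two transition states look like. The charges are IAO charges and the bond orders are of Wiberg's kind, in the IAO basis, at B3LYP-D3(BJ)/def2-SVP. The transition state is central in both paths. Comparing the breaking bond with the forming bond inside each path, O11-C8 is further along than C6-C10 at the chair transition state, and O11-C8 is further along than C6-C10 at the boat transition state. Between the paths, the two paths are about the same in the share of its change in bond order that C6-C10 has made, the share of its change in bond order that O11-C8 has made, the charge on C6, the charge on O11, the charge on C8 and the charge on C10, all at the transition state.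

And the far end of each path? The reaction energy in electronic energy between the separate, relaxed molecules of the two sides at ωB97M-V/def2-TZVP//B3LYP-D3(BJ)/def2-SVP in the gas phase on the boat path, 8.9 kcal/mol, and that on the chair path, 8.9 kcal/mol, are about the same. For a second look at the two barriers, the barrier in electronic energy above the reactant at its lowest located minimum at B3LYP-D3(BJ)/def2-SVP in the gas phase on the boat path, 37.5 kcal/mol, is higher than that on the chair path, 34.3 kcal/mol.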